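`CC(=O)[C:7](C)=[N+:3]=[N-:5].C[C:4]#[C:8]Br`

Begin with the ring in which the bonds change: at the saddle point the reacting atoms C7, N3, N5, C4 and C8 form a ring of five atoms, in this reaction: `CC(=O)[C:7](C)=[N+:3]=[N-:5].C[C:4]#[C:8]Br>>CC(=O)[C@:7]1(C)[N:3]=[N:5][C:4](C)=[C:8]1Br`. The step drawn here, read from left to right, is a 1,3-dipolar cycloaddition of a diazo compound to an alkyne.

What do you have on the left? The diazo compound is `CC(=O)[C:7](C)=[N+:3]=[N-:5]`. Its chain of reacting atoms runs C7, N3, N5: C7 is double-bonded to N3, and N3 is double-bonded to N5. N3 bears the formal positive charge and N5 the formal negative charge. Besides N3, C7 bears two groups, a methyl group and an acetyl group, and the carbonyl of that acetyl group stands outside the list of changing bonds. N5 is the terminal atom of the chain.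

And the partner? The alkyne is `C[C:4]#[C:8]Br`. Its triple bond joins C4 and C8. C4 bears a methyl group and C8 a bromine atom, so the two ends of the triple bond differ.

Which ends meet? Two bonds form, one at each end of the chain: C7-C8 joins the carbon of the diazo compound to the bromine-bearing alkyne carbon, and N5-C4 joins the terminal nitrogen to the methyl-bearing alkyne carbon.

What becomes of the bonds already there? C7-N3 drops to a single bond. C8-C4 drops to a double bond. N3-N5 is drawn double on both sides of the arrow, and N3 and N5 bear no formal charge in the product.

The product is `CC(=O)[C@:7]1(C)[N:3]=[N:5][C:4](C)=[C:8]1Br`, with a new ring closed by C7-C8 and N5-C4. C7 now bears four different groups and is drawn with a defined configuration.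

Both barriers count from the separated molecules, at B3LYP-D3(BJ)/def2-SVP in the gas phase, with geometries and harmonic frequencies of that level; in this class two molecules meet at the saddle point. Vibrations keep half a quantum each even at absolute zero: the zero-point energy; its change on the way to the saddle point goes into the barrier. In electronic energy 13.3 kcal/mol, with zero-point energy 14.0 kcal/mol: this reaction's correction comes to +0.7 kcal/mol. 227 reactions of the class are counted: their median correction is +0.8 kcal/mol, and four of five run from +0.5 kcal/mol to +1.2 kcal/mol. For a further reaction of the class: its electronic barrier plus 0.8 kcal/mol, margin 0.4 kcal/mol: enough in at least four of five counted reactions. Here: 14.1 kcal/mol by the sum, 14.0 kcal/mol by the calculation: 0.1 kcal/mol apart, inside the margin.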